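`[CH2:2]=[O+:1][O-:5].C1CC1[CH:6]=[CH2:7]>>C1CC1[CH:6]1[CH2:2][O:1][O:5][CH2:7]1`

`[CH2:2]=[O+:1][O-:5].CC(C)(C)[CH:6]=[CH2:7]>>CC(C)(C)[CH:6]1[CH2:2][O:1][O:5][CH2:7]1`

Taken from left to right as drawn, each of the two reactions is a 1,3-dipolar cycloaddition of a carbonyl oxide to an alkene.

The single change between the two reactions is the group on C6: a cyclopropyl group in the cyclopropyl member, a tert-butyl group in the tert-butyl member. The left-hand side of each member holds two separate molecules. One is the carbonyl oxide, in which C2 is double-bonded to the positively charged O1 and O5 carries the negative charge. The other is the alkene, with a double bond from C6 to the terminal carbon C7. The right-hand side holds one uncharged molecule with a five-membered ring, running through C6, C2, O1, O5 and C7. Two new bonds appear in both members: C2-C6 forms and O5-C7 forms. C2-O1 drops to a single bond, and C6-C7 drops to a single bond. The changed group stands directly on C6 on both sides, first on an alkene carbon, then on a ring carbon, and C6 is itself one of the atoms whose bonds change.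

Only the medium changes; the reaction energies stay electronic and at B3LYP-D3(BJ)/def2-SVP; two reaction energies within 1.0 kcal/mol of each other are too close to call; otherwise the more negative one is named as the lower; either member's reaction energy is a difference between the separate, relaxed molecules of the two sides: right-hand side less left-hand side; structures are not part of the comparison: reactants and products are the gas-phase ones in both media.

In the gas phase the cyclopropyl member shows a reaction energy of -66.0 kcal/mol, the tert-butyl member one of -66.7 kcal/mol, 0.7 kcal/mol from each other: no lower member is named.

For the reaction energy in a conductor-like polarizable continuum model of acetonitrile the calculation returns -61.6 kcal/mol for the cyclopropyl member and -63.0 kcal/mol for the tert-butyl member; the tert-butyl member's reaction energy is the lower of the two, by 1.4 kcal/mol.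

The tert-butyl member's reaction energy less the cyclopropyl member's equals the energy of an exchange on paper, in which the tert-butyl member's reaction runs forwards and the cyclopropyl member's backwards.

On going from the gas phase to the conductor-like model of acetonitrile the reaction energy of the cyclopropyl member shifts by +4.4 kcal/mol, the one of the tert-butyl member by +3.7 kcal/mol: the difference goes from -0.7 kcal/mol to -1.4 kcal/mol, a change of 0.7 kcal/mol.

Within the class (196 counted pairs from 175 reactions), this change of medium shifts a reaction energy by 4.6 kcal/mol and the difference within a pair by 0.6 kcal/mol, median sizes; in eight pairs out of ten the difference changes by at most 1.1 kcal/mol; ranking is possible in the gas phase for 136 pairs: in the conductor-like model of acetonitrile the ranking comes out the same in 127, opposite in none, too close to call in 9; this pair is one of the pairs counted for the class.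

If a further pair from the class is to be judged, the difference in the conductor-like model of acetonitrile can be put equal to the one in the gas phase, a rule that is off by 1.1 kcal/mol or less eight times out of ten; the lower member stays the lower in 127 of 136 pairs that can be ranked; for a single reaction energy the median shift is 4.6 kcal/mol: at least twice a difference's 0.6 kcal/mol; the accuracy of the continuum model is not what these counts test.

This pair: a change of 0.7 kcal/mol in the difference, within the 1.1 kcal/mol that covers eight pairs in ten; no ranking can be given in the gas phase; in the conductor-like model of acetonitrile the tert-butyl member is the lower.

How often such an estimate holds was counted on some computed cases of the class; for further cases it may hold less often.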